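How far does the barrier of a step like this one shift between two kinds of calculation on the same geometries, and what should I allow for on the next one?

Read the reacting atoms off the drawing: `O=[CH:3]O.C[N:9](O)[CH3:6]>>[CH4:6].C[N:9](O)[C:3](=O)O`. The steps of one class all share one pattern of changing bonds between the same elements; in this step a carbon-hydrogen bond forms, a carbon-nitrogen bond forms, a carbon-hydrogen bond breaks and a carbon-nitrogen bond breaks; the members are steps that start from two molecules, taken from a public data set and computed anew. For the class it counts which bonds change and which of them share an atom, nothing else in the molecules; no member has more than 9 non-hydrogen atoms.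

Look at C3, the carbon of formic acid: it carries a doubly bonded oxygen, a hydroxyl group and H3, the one hydrogen on carbon in that molecule. The other molecule is a hydroxylamine: N9 carries a hydroxyl group and two methyl groups, and C6 is the carbon of one of those methyl groups, with three hydrogens of its own. Neither molecule has a ring or a formal charge.

Four atoms take part. On the formic acid side, the C3-H3 bond breaks; on the hydroxylamine side, the C6-N9 bond breaks. H3 and C6 are joined in the C6-H3 bond, a new bond, and C3 and N9 are joined in the N9-C3 bond, also a new bond. At the saddle point C3, H3, C6 and N9 make up a ring of four atoms.

C6 now bears four hydrogens: it is methane. The other product is a carbamic acid: N9 now bears C3 where C6 stood, and C3 bears N9 where H3 stood.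

Geometries from B3LYP-D3(BJ)/def2-SVP; on them electronic energies in the gas phase, barriers from the separated molecules. Between B3LYP-D3(BJ)/def2-SVP and ωB97M-V/def2-TZVP this step's barrier moves by +10.2 kcal/mol: from 80.5 kcal/mol to 90.7 kcal/mol. That move has a median of +6.6 kcal/mol in its class (60 steps computed alike) and runs from +4.9 kcal/mol to +11.8 kcal/mol in eight of ten: this step lies inside that span. The barrier at ωB97M-V/def2-TZVP of a next step computed alike is estimated by its barrier at B3LYP-D3(BJ)/def2-SVP with the class's median added, give or take 5.2 kcal/mol: eight of ten or more of the counted steps lay inside. This step itself: 80.5 kcal/mol at B3LYP-D3(BJ)/def2-SVP against 90.7 kcal/mol at ωB97M-V/def2-TZVP, 10.2 kcal/mol apart; with the median added 87.1 kcal/mol, 3.6 kcal/mol apart: within the allowance. This step is one of the 60 steps counted.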